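The methoxymethyl member: `COC[C:4]1=[C:7](C(C)(C)C)[O:9][C:8](=[O:1])[C:6]1=[O:5]>>COC[C:4]([C:7](C(C)(C)C)=[O:9])=[C:6]=[O:5].[C-:8]#[O+:1]`

The 2-furyl member: `CC(C)(C)[C:7]1=[C:4](c2ccco2)[C:6](=[O:5])[C:8](=[O:1])[O:9]1>>CC(C)(C)[C:7]([C:4](c1ccco1)=[C:6]=[O:5])=[O:9].[C-:8]#[O+:1]`

As drawn, from left to right, either reaction is a loss of carbon monoxide from a furan-2,3-dione to an alpha-oxoketene.

One change separates the two drawings: the group on C4 is methoxymethyl in the methoxymethyl member and 2-furyl in the 2-furyl member. Methoxymethyl joins C4 through its methylene carbon, which carries the ether oxygen and then a methyl. The 2-furyl group joins C4 through the furan carbon next to the furan oxygen. The rest of the drawing is shared, and one description does for both.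

The reactant is a five-membered ring with one ring oxygen. Walking round it: C4, C7, O9, C8, C6, back to C4. C4-C7 is the ring's double bond, C7 carries a tert-butyl group, and C8 and C6 are carbonyl carbons, holding O1 and O5. Two bonds break, O9-C8 and C8-C6, and none forms. The ring opens and C8 goes off with O1.

Note for later, on the neighbouring bonds: O9-C7 rises to a double bond, making C7 a ketone carbon that still bears tert-butyl. C4-C7 drops to a single bond. C6-C4 rises to a double bond, and C6 keeps O5 as the central carbon of the ketene. C8-O1 rises to a triple bond.

Where the changed group sits: on C4, which takes part in neither breaking bond and stands next to C6, an atom that does.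

The products are carbon monoxide, from C8 and O1, and an open-chain ketene whose C4 bears the changed group, the C7 ketone and the C6 ketene carbon.

Both levels use one set of geometries, optimised at B3LYP-D3(BJ)/def2-SVP; the barriers are given in electronic energy, in the gas phase; a barrier means, for both members, the height above the reactant at its lowest located minimum; two barriers that lie 1.0 kcal/mol or less apart count as too close to call.

The methoxymethyl member's barrier stands at 34.4 kcal/mol and the 2-furyl member's at 34.8 kcal/mol at B3LYP-D3(BJ)/def2-SVP, a gap of 0.4 kcal/mol: too close to call.

For the methoxymethyl member the barrier at ωB97M-V/def2-TZVP is 33.9 kcal/mol, for the 2-furyl member it is 31.5 kcal/mol: the 2-furyl member has the lower barrier, by 2.4 kcal/mol.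

The change from B3LYP-D3(BJ)/def2-SVP to ωB97M-V/def2-TZVP moves the methoxymethyl member's barrier by -0.5 kcal/mol and the 2-furyl member's by -3.3 kcal/mol: the gap (the 2-furyl member's barrier less the methoxymethyl member's) goes from +0.4 kcal/mol to -2.4 kcal/mol and so moves by 2.8 kcal/mol.

With 391 pairs of 284 reactions of this class counted, a gap moves by 0.5 kcal/mol in the median where a barrier moves by 0.7 kcal/mol (sizes alone), and by 1.9 kcal/mol or less in eight pairs of ten; taken over the 226 pairs whose gap is called at B3LYP-D3(BJ)/def2-SVP: the same order at ωB97M-V/def2-TZVP in 198, the other order in 2, too close to call in 26; the class's count takes in this pair too.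

As for a further pair of this class, the gap at ωB97M-V/def2-TZVP is usually found within 1.9 kcal/mol of the gap at B3LYP-D3(BJ)/def2-SVP; against a gap's 0.5 kcal/mol, a barrier's own median move is 0.7 kcal/mol: more, but not twice as much; none of these numbers says how accurate either level is.

With 2.8 kcal/mol, the move of this pair's gap lies beyond the allowance of 1.9 kcal/mol; and an order that cannot be called at B3LYP-D3(BJ)/def2-SVP is called at ωB97M-V/def2-TZVP: the lower barrier is the 2-furyl member's.

How often such an estimate holds was counted on some computed cases of the class; for further cases it may hold less often.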